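`FC(F)[C:8]#[N+:9][S-:5].c1coc([C:6]2=[CH:7]CCC2)n1>>FC(F)[C:8]1=[N:9][S:5][C@:6]2(c3ncco3)CCC[C@H:7]12`

`C[C:8]#[N+:9][S-:5].c1coc([C:6]2=[CH:7]CCC2)n1>>C[C:8]1=[N:9][S:5][C@:6]2(c3ncco3)CCC[C@H:7]12`

One class holds both reactions shown: taken from left to right as drawn, either one is a 1,3-dipolar cycloaddition of a nitrile sulfide to an alkene.

The difluoromethyl member and the methyl member start from the same alkene, a cyclopentene with its double bond between C6 and C7 and an oxazole ring attached to C6 through the ring carbon that lies between oxygen and nitrogen. Beside it on the left-hand side of each member stands a nitrile sulfide, the chain C8, N9, S5, with a triple bond C8-N9, a positive formal charge on N9 and a negative formal charge on S5. The right-hand side of each member is one neutral molecule, in which a new five-membered ring is fused to the carbon ring. That new ring runs through C8, N9, S5, C6 and C7. Two bonds are present on the right-hand side that the left-hand side lacks: the new bond C8-C7 and the new bond S5-C6. C8-N9 is a double bond on the right-hand side, C7-C6 drops to a single bond, and both formal charges are gone. The one group that is changed stands on C8: the difluoromethyl member carries a difluoromethyl group there, the methyl member a methyl group. On the left-hand side the group sits on the nitrile carbon C8; on the right-hand side it sits on the same atom, now the ring carbon doubly bonded to N9 and singly bonded to C7. On each side, then, the group sits directly on an atom whose bonds change.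

The same structures, optimised at B3LYP-D3(BJ)/def2-SVP, are used for both kinds of energy, and the harmonic frequencies come from that level; either member's reaction energy is a difference between the separate, relaxed molecules of the two sides: right-hand side less left-hand side; lower means further towards the negative; at 1.0 kcal/mol or less apart, two reaction energies are too close to call; what is compared throughout is the reaction energy at B3LYP-D3(BJ)/def2-SVP in the gas phase; a molecule's zero-point-corrected energy takes in, beside the electronic energy, the energy that its harmonic vibrations keep at absolute zero.

The reaction energies in electronic energy are -51.1 kcal/mol (the difluoromethyl member) and -40.7 kcal/mol (the methyl member): the difluoromethyl member is lower in reaction energy by 10.4 kcal/mol.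

The difluoromethyl member's reaction energy in the zero-point-corrected energy amounts to -47.4 kcal/mol, the methyl member's to -37.0 kcal/mol; the difference comes to 10.4 kcal/mol, and the lower value belongs to the difluoromethyl member.

The difference, the methyl member's reaction energy less the difluoromethyl member's, is what a formal exchange would cost or give: the methyl member's reaction forwards together with the difluoromethyl member's backwards.

The step from electronic energy to the zero-point-corrected energy changes the reaction energy of the difluoromethyl member by +3.7 kcal/mol and that of the methyl member by +3.7 kcal/mol: the difference stays at +10.4 kcal/mol, the same to the tenth.

From 621 reactions of this class 1,131 pairs were formed and counted: the median sizes are 3.9 kcal/mol for the shift of a reaction energy and 0.3 kcal/mol for the change of a difference; in eight pairs out of ten the change stays at 0.7 kcal/mol or less; 879 pairs can be ranked in electronic energy, and in the zero-point-corrected energy the ranking is unchanged in 833, reversed in none and lost, as too close, in 46; that count includes this pair.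

If a further pair from the class is to be judged, the difference in electronic energy serves as the estimate in the zero-point-corrected energy, to within 0.7 kcal/mol eight times out of ten; the lower member stays the lower in 833 of 879 pairs that can be ranked; single reaction energies are shifted at least twice as much, 3.9 kcal/mol against 0.3 kcal/mol in the median; agreement between the two settings is counted; the accuracy of the harmonic treatment is a separate matter.

The rule holds exactly here: the difference is the same to the tenth at both settings; in electronic energy as in the zero-point-corrected energy, the lower reaction energy belongs to the difluoromethyl member.

How often such an estimate holds was counted on some computed cases of the class; for further cases it may hold less often.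

On the same geometries the more reliable ωB97M-V/def2-TZVP gives electronic reaction energies of -59.3 kcal/mol for the difluoromethyl member and -48.5 kcal/mol for the methyl member.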